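`N#Cc1cccc([C:6]#[N+:2][O-:5])c1.C[C:3]#[C:9]C(F)(F)F`

Notes to self on what "the barrier" means for one saddle point.

Five atoms make up the ring in which the bonds change: C6, N2 and O5 come from one molecule, C3 and C9 from the other. The reaction as drawn is `N#Cc1cccc([C:6]#[N+:2][O-:5])c1.C[C:3]#[C:9]C(F)(F)F>>C[c:3]1[c:6](-c2cccc(C#N)c2)[n:2][o:5][c:9]1C(F)(F)F`. As drawn, from left to right, this step is a 1,3-dipolar cycloaddition of a nitrile oxide to an alkyne. Two bonds form, C6-C3 and O5-C9, and the five atoms end up as the product ring. C3 carries the methyl group, C9 carries the trifluoromethyl group, and C6 carries the benzene ring with its cyano group.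

What I want to pin down: how high is this barrier, how far does the number move with the kind of energy, and how far does it move with the starting point of the count?

Unless something else is named, barriers are counted from the separated molecules and given in electronic energy, in the gas phase, at ωB97M-V/def2-TZVP//B3LYP-D3(BJ)/def2-SVP. Start with the plain electronic energy, where the step has a 15.7 kcal/mol barrier in electronic energy above the separated molecules at ωB97M-V/def2-TZVP//B3LYP-D3(BJ)/def2-SVP in the gas phase. Next on the ladder, the step has a 16.3 kcal/mol barrier in electronic energy with zero-point energy above the separated molecules at ωB97M-V/def2-TZVP//B3LYP-D3(BJ)/def2-SVP in the gas phase. Then comes a 16.0 kcal/mol barrier in enthalpy above the separated molecules at ωB97M-V/def2-TZVP//B3LYP-D3(BJ)/def2-SVP in the gas phase. Free energy is the next rung, with a 28.0 kcal/mol barrier in free energy (harmonic, 1 atm) above the separated molecules at ωB97M-V/def2-TZVP//B3LYP-D3(BJ)/def2-SVP in the gas phase. As a shift, the barrier, counted from the separated molecules, rises by 12.3 kcal/mol when free energy (harmonic, 1 atm) takes the place of electronic energy at B3LYP-D3(BJ)/def2-SVP in the gas phase. Changing the treatment of the low modes brings a 29.5 kcal/mol barrier in free energy (low modes after Grimme, 1 atm) above the separated molecules at ωB97M-V/def2-TZVP//B3LYP-D3(BJ)/def2-SVP in the gas phase.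

One more choice remains. The standard state of a free energy is the reference condition in which every species is present at a fixed concentration. With that choice the step has a 26.1 kcal/mol barrier in free energy (harmonic, 1 M) above the separated molecules at ωB97M-V/def2-TZVP//B3LYP-D3(BJ)/def2-SVP in the gas phase. The low-mode variant of it comes out as a 27.6 kcal/mol barrier in free energy (low modes after Grimme, 1 M) above the separated molecules at ωB97M-V/def2-TZVP//B3LYP-D3(BJ)/def2-SVP in the gas phase.

Now the zero. The two partners can also form a complex, and the count can start there. From that complex the step has a 21.6 kcal/mol barrier in electronic energy above the complex of the two partners at ωB97M-V/def2-TZVP//B3LYP-D3(BJ)/def2-SVP in the gas phase. The same zero with the low-mode free energy brings a 22.6 kcal/mol barrier in free energy (low modes after Grimme, 1 atm) above the complex of the two partners at ωB97M-V/def2-TZVP//B3LYP-D3(BJ)/def2-SVP in the gas phase.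

How far apart do the two zeros lie? Counted from the complex of the two partners the barrier in electronic energy at B3LYP-D3(BJ)/def2-SVP in the gas phase is 8.7 kcal/mol higher than counted from the separated molecules. Keep basis-set superposition in mind: with a double-zeta basis, partners that sit close use each other's basis functions, so the complex and the saddle point both come out a few kcal/mol too low relative to the separated molecules.

Where does the step lead? The path ends with a reaction energy of -69.3 kcal/mol in electronic energy between the minima at the two ends of the path at B3LYP-D3(BJ)/def2-SVP in the gas phase. The other figure is a reaction energy of -76.4 kcal/mol in electronic energy between the minima at the two ends of the path at ωB97M-V/def2-TZVP//B3LYP-D3(BJ)/def2-SVP in the gas phase.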